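Study notes on one step, for later me. Start at the reactant end, with two separate molecules, and write the step down as drawn: `Fc1ccc([C:9]#[N+:2][CH2-:1])cc1.O=C1OC[CH:8]=[CH:5]1>>O=C1OC[C@H:8]2[C:9](c3ccc(F)cc3)=[N:2][CH2:1][C@@H:5]12`

As drawn, from left to right, this step is a 1,3-dipolar cycloaddition of a nitrile ylide to an alkene.

The first molecule is a chain of three atoms, C9, N2 and C1. C9 carries the fluorophenyl ring, with fluorine para to C9, and is joined to N2 by a triple bond. N2 has a positive formal charge and is bonded to C1, a methylene end with a negative formal charge. The second molecule is a five-membered cyclic ester. C8 and C5 are the two carbons of its ring double bond: C5 is bonded to the ring carbonyl carbon, and C8 to the ring methylene group.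

Two bonds form, C9-C8 and C1-C5. C8-C5 drops to a single bond. A new five-membered ring closes, made of C9, N2, C1, C5 and C8, and it shares C8 and C5 with the ester ring. In the drawn product, C9 and N2 are joined by a double bond, and the fluorophenyl ring is still on C9.

Three things to pin down along the way: the place of the transition state, its height, and the state of the forming bonds there.

Conventions first: unless something else is named, barriers are counted from the complex of the two partners and given in electronic energy, in the gas phase, at B3LYP-D3(BJ)/def2-SVP. Also, the bond orders are of Wiberg's kind, in the IAO basis and the charges are IAO charges.

Now follow the path from the reactant end. The atoms to watch are C9 and C8, and C1 and C5. In the calculation, 2% into the stretch of the path in which the bonds change, the electronic energy at B3LYP-D3(BJ)/def2-SVP in the gas phase stands at 4.0 kcal/mol above the complex of the two partners; C9-C8 is 2.76 Å long (bond order 0.07), C1-C5 is 3.10 Å long (0.04).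

The path has a single stage.

Where does the transition state lie? The transition state lies at 42% of the stretch of the path in which the bonds change.

How high does it stand? The calculation gives a 6.9 kcal/mol barrier in electronic energy above the complex of the two partners at B3LYP-D3(BJ)/def2-SVP in the gas phase. Right beside it stands an 8.4 kcal/mol barrier in electronic energy above the complex of the two partners at ωB97M-V/def2-TZVP//B3LYP-D3(BJ)/def2-SVP in the gas phase.

How far have the forming bonds got at that point? At the transition state the two forming bonds stand, on average, at 23% of their change in bond order; under 40% counts as early and over 60% as late, so it is early; the per cent of the stretch measures something else, the place on the way.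

Now back to C9-C8 and C1-C5. On the computed path, 98% into the stretch of the path in which the bonds change, the electronic energy at B3LYP-D3(BJ)/def2-SVP in the gas phase stands at 46.4 kcal/mol below the complex of the two partners; C9-C8 is 1.68 Å long (bond order 0.92), C1-C5 is 1.70 Å long (0.90).

From the point at 98% of that stretch the energy has 14.4 kcal/mol yet to fall to the minimum at the product end of the path. The step as computed has a reaction energy that comes to -60.8 kcal/mol in electronic energy between the minima at the two ends of the path at B3LYP-D3(BJ)/def2-SVP in the gas phase. For steps of this kind the more reliable ωB97M-V/def2-TZVP puts the reaction energy about 8 kcal/mol lower than B3LYP-D3(BJ)/def2-SVP does, which would make it about -69 kcal/mol for this step.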